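`CC(=O)O/[CH:2]=[CH:5]/[CH:9]=[CH2:4].O=C1NC(=O)[CH:6]=[CH:8]1`

What does replacing the methyl group on C2 by an acetoxy group do to the barrier and to the transition state of this ring-forming addition? The acetoxy member is drawn as `CC(=O)O/[CH:2]=[CH:5]/[CH:9]=[CH2:4].O=C1NC(=O)[CH:6]=[CH:8]1>>CC(=O)O[C@@H:2]1[CH:5]=[CH:9][CH2:4][C@@H:8]2C(=O)NC(=O)[C@H:6]12`, and the methyl member as `C/[CH:2]=[CH:5]/[CH:9]=[CH2:4].O=C1NC(=O)[CH:6]=[CH:8]1>>C[C@H:2]1[CH:5]=[CH:9][CH2:4][C@H:8]2C(=O)NC(=O)[C@@H:6]12`. In the diene `[CH2:4]=[CH:9]/[CH:5]=[CH:2]/OC(C)=O` the acetoxy group sits on C2, and in the diene `[CH2:4]=[CH:9]/[CH:5]=[CH:2]/C` the methyl group sits on that same carbon. C4, at the other terminus of the diene, is an unsubstituted methylene end. C6 and C8 are the two alkene carbons of the imide `O=C1[CH:8]=[CH:6]C(=O)N1`, each next to a carbonyl group. Two bonds form, C4-C8 and C2-C6, so the varied group stands directly on a reacting atom.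

The forecaster reasoned that the two carbonyl groups should make the imide double bond electron-poor. It expected the barrier to depend mainly on how well the group on C2 would raise the occupied pi level of the diene. The methyl group was thought to be a mild donor. An oxygen lone pair of the acetoxy group should raise that level more effectively, and the ester carbonyl could add attractive contacts with the imide. The size of the acetoxy group should cost something at the forming C2-C6 bond, but the forecaster judged the donation and the contacts to outweigh that cost. The forecaster concluded that the acetoxy member should have the lower barrier and named a size for the gap.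

The level is ωB97M-V/def2-TZVP//B3LYP-D3(BJ)/def2-SVP in the gas phase, the energies are given in electronic energy and a barrier is counted from the separated molecules, unless something else is named. The blind forecast that the acetoxy member would have the lower barrier holds: the barrier in electronic energy above the separated molecules at ωB97M-V/def2-TZVP//B3LYP-D3(BJ)/def2-SVP in the gas phase for the acetoxy member, 8.8 kcal/mol, is lower than that for the methyl member, 11.1 kcal/mol. Turning to the size of the gap, the blind forecast of 1.5 kcal/mol for the gap by which the acetoxy member would lie below the other, both barriers taken in electronic energy above the separated molecules at ωB97M-V/def2-TZVP//B3LYP-D3(BJ)/def2-SVP in the gas phase, came out 0.8 kcal/mol too small, which counts as a hit. In the calculation, the barrier in electronic energy above the separated molecules at ωB97M-V/def2-TZVP//B3LYP-D3(BJ)/def2-SVP in the gas phase of the acetoxy member lies 2.3 kcal/mol below that of the methyl member.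

Now the two transition states, one bond at a time. The group stands on C2. The bond to ask about now is C2-C6. C2-C6 at the transition state of the acetoxy member, 2.41 Å, is longer than that bond at the transition state of the methyl member, 2.34 Å. The other new bond is C4-C8, and here C4-C8 at the transition state of the methyl member, 2.20 Å, is longer than that bond at the transition state of the acetoxy member, 2.14 Å. Within the methyl member, C2-C6 at the transition state of the methyl member, 2.34 Å, is longer than C4-C8, 2.20 Å. Within the acetoxy member, C2-C6 at the transition state of the acetoxy member, 2.41 Å, is longer than C4-C8, 2.14 Å.

By bond order is meant the Wiberg bond order in the IAO basis, by charge the IAO charge, at B3LYP-D3(BJ)/def2-SVP. On C2 itself, the charge on C2 at the transition state of the methyl member, -0.07 e, is more negative than that at the transition state of the acetoxy member, 0.09 e. For the remaining reacting atoms, the two members are about the same in the charge on C4, the charge on C8 and the charge on C6, all at the transition state. As for the position along the path, the transition state is early in both members.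

At the end of the step, the reaction energy in electronic energy between the separate, relaxed molecules of the two sides at ωB97M-V/def2-TZVP//B3LYP-D3(BJ)/def2-SVP in the gas phase for the methyl member, -47.4 kcal/mol, is higher than that for the acetoxy member, -49.8 kcal/mol. One further pair of barriers belongs here: the barrier in electronic energy above the separated molecules at B3LYP-D3(BJ)/def2-SVP in the gas phase for the methyl member, 4.4 kcal/mol, is higher than that for the acetoxy member, 1.2 kcal/mol.

Which way does the C4-C8 distance at the transition state go with the barrier?

In this pair the lower barrier in electronic energy above the separated molecules at ωB97M-V/def2-TZVP//B3LYP-D3(BJ)/def2-SVP in the gas phase goes with the shorter C4-C8 distance at the transition state.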